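One bond has to be made in `O=C([C@@](O)(C)C[C:4](=[CH2:5])C(OCC)=O)OCC.C1CCCC[CH:6]1>>C([C@@](C)(O)C(=O)OCC)[C:4](C(OCC)=O)[CH2:5][CH:6]1CCCCC1`: C5-C6. None is drawn as broken. C5-C4 falls to a single bond, and the drawn product carries its unpaired electron on C4.

What happens here is an addition of a carbon radical to the unsubstituted end of an alkene that bears a carbonyl group.

What sits on the reacting atoms? C5 bears two hydrogens and nothing else. C4 bears an ester group and a methylene carbon, and that methylene links it to the carbon with the hydroxyl group, the methyl group and a second ester group. In the cyclohexyl radical, C6 is the ring carbon with the unpaired electron, and it bears one hydrogen. That ring has six carbons.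

How long is the alkene bond on either side of the step? The calculation finds C5-C4 of length 1.33 Å at the reactant end of the path and C5-C4 measuring 1.49 Å at the end of the path.

What do the two bonds look like at the saddle point between these structures? The optimised geometry has C5-C6 at 2.32 Å in the transition structure and C5-C4 measuring 1.35 Å at the saddle.

How long is the new bond once made? The product has C5-C6 at 1.55 Å at the end of the path.

How high is the climb to that saddle point, and where does the step come out? For these energies, gas-phase free energy (Grimme's treatment of low modes, at 298 K and 1 atm) is meant, measured from the partners' complex. A neural network potential named OrbMol v2 yielded the structures and energies.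

Making C5-C6 in this step requires a barrier that comes to 5.7 kcal/mol. The start is one located arrangement of the partners, in one conformer, which need not be the lowest.

For the step as a whole, the calculation gives a reaction energy that comes to -22.2 kcal/mol between the two end minima. The potential was trained to match ωB97M-V/def2-TZVPD.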